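`C=[N:9][CH3:5].C/[CH:7]=[CH:2]\N`

Notes for later, starting with what sits at the reacting atoms as drawn. N9 carries the methyl carbon C5 and a doubly bonded methylene. The alkene carbon C2 carries an amino group and a hydrogen, and its partner C7 carries a methyl group and a hydrogen, with the methyl and amino groups drawn cis across the double bond. The whole reaction: `C=[N:9][CH3:5].C/[CH:7]=[CH:2]\N>>C=[N:9][C@H:2](N)[CH:7](C)[CH3:5]`.

The steps of one class all share one pattern of changing bonds between the same elements; in this step a carbon-carbon bond forms, a carbon-nitrogen bond forms, a carbon-nitrogen bond breaks and a carbon-carbon double bond becomes a single bond; the members are steps that start from two molecules, taken from a public data set and computed anew. Of a structure only the changing bonds, and which of them have an atom in common, decide on membership; 10 non-hydrogen atoms is the largest member's size.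

One molecule, `C=[N:9][CH3:5]`, is an imine with a methyl group on its nitrogen. The other, `C/[CH:7]=[CH:2]\N`, is an enamine, its amino nitrogen attached directly to an alkene carbon. Four bonds change in this step. C5-N9 breaks: that is the bond holding the methyl group on the imine nitrogen. C5-C7 forms, a new bond from that methyl carbon to the alkene carbon with the methyl group. N9-C2 forms, a new bond from the imine nitrogen to the alkene carbon with the amino group. C2-C7 drops to a single bond. At the saddle point C5, C7, C2 and N9 form a ring of four atoms. New in the product, `C=[N:9][C@H:2](N)[CH:7](C)[CH3:5]`: C7 bears two methyl groups and a hydrogen, and C2 bears the amino group, N9, C7 and a hydrogen, making it a stereocentre drawn with a defined configuration.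

B3LYP-D3(BJ)/def2-SVP, gas phase, for energies, geometries and harmonic frequencies alike; in this class two molecules meet at the saddle point, and both barriers count from the separated molecules. The energy that vibrations keep at absolute zero, the zero-point energy, differs between starting point and saddle point: that difference is added to the electronic barrier. This step has an electronic barrier of 70.6 kcal/mol; with zero-point energy it stands at 71.0 kcal/mol: a correction of +0.4 kcal/mol. Counted over 210 of the class's steps, the correction has a median of +1.1 kcal/mol; the middle four fifths reach from +0.3 kcal/mol to +1.9 kcal/mol; the step told here lies inside that range. An estimate for a further step of the class: its electronic barrier and 1.1 kcal/mol on top, give or take 0.8 kcal/mol; at least four counted steps in five bear that out. For this step the sum is 71.7 kcal/mol, the computed barrier 71.0 kcal/mol: a gap of 0.7 kcal/mol, inside the margin.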